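Look at the step on the board: `COC[C@H:5]1[CH:8]=[CH:1][CH2:4]1>>COC/[CH:5]=[CH:8]\[CH:1]=[CH2:4]`. The step drawn here, read from left to right, is an electrocyclic ring opening of a cyclobutene. Which bonds have to be made and broken? C5-C4 breaks. C5-C8 rises to a double bond, C1-C4 rises to a double bond, and C8-C1 drops to a single bond. What do you have on the left? A four-membered carbon ring of C5, C8, C1 and C4, with a double bond between C8 and C1. C4 is a methylene, bonded to both C1 and C5. And C5? It is a stereocentre, carrying one hydrogen and a methoxymethyl group. What do you have on the right? An open chain, a conjugated diene, with C4 as its methylene end. C5 stands at the other end of the diene and bears the methoxymethyl group. The drawing gives you a cis double bond between C5 and C8, with the methoxymethyl group and C1 on the same side. Electronic energies in the gas phase are used throughout; one set of geometries, optimised at B3LYP-D3(BJ)/def2-SVP, serves both levels; each reaction energy is taken between the reactant and the product, each at its lowest located minimum. This step's reaction energy is -9.0 kcal/mol at M06-2X/def2-TZVP and -7.5 kcal/mol at ωB97M-V/def2-TZVP; that is a shift of +1.5 kcal/mol. For this class (212 counted steps), the shift has a median of +1.7 kcal/mol, eight of ten from +0.9 kcal/mol to +2.2 kcal/mol; among those counted, this step lies inside that span. For a further step in this class, the estimate of the reaction energy at ωB97M-V/def2-TZVP is the value at M06-2X/def2-TZVP plus 1.7 kcal/mol, give or take 0.8 kcal/mol (how far that span reaches from its median); that margin is on the change of level alone. Worked on this step, -9.0 kcal/mol plus 1.7 kcal/mol makes -7.3 kcal/mol, against -7.5 kcal/mol at ωB97M-V/def2-TZVP; the difference, 0.2 kcal/mol, is inside the margin.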